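`O=[C:6]1[CH:2]=[C:4](C(F)(F)F)[C@H:8]1c1ccco1`

The bonds to be made and broken, with C6-C8 the one that is cut, are read off the labels of this reaction: `O=[C:6]1[CH:2]=[C:4](C(F)(F)F)[C@H:8]1c1ccco1>>O=[C:6]=[CH:2]/[C:4](C(F)(F)F)=[CH:8]\c1ccco1`.

As drawn, from left to right, this step is an electrocyclic ring opening of a cyclobutenone to a vinylketene.

On the left stands a four-membered ring of C6, C2, C4 and C8. C6 is the ketone carbon, double-bonded to its oxygen and single-bonded to C2 and C8. C2 carries one hydrogen and is double-bonded to C4, and C4 carries the trifluoromethyl group. C8 carries one hydrogen and a furan ring, joined through the ring carbon next to the furan oxygen, and it is the stereocentre of the molecule as drawn. On the right stands an open chain with a ketene at one end and a furan-bearing alkene at the other. C6-C8 breaks, and no bond joins two atoms that were apart on the left. C6-C2 rises to a double bond, which gives the ketene its two adjacent double bonds at C6. C2-C4 drops to a single bond. C4-C8 rises to a double bond, and C8 is a stereocentre no longer. Across C4-C8, the product is drawn with the furan ring on the same side as C2 and the trifluoromethyl group on the other side.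

Reaction energies are differences between the minima at the two ends of the path; all energies are electronic energies in the gas phase; one set of geometries, optimised at B3LYP-D3(BJ)/def2-SVP, serves both levels.

This step's reaction energy is -13.3 kcal/mol at B3LYP-D3(BJ)/def2-SVP and -14.4 kcal/mol at B3LYP-D3(BJ)/def2-TZVP: a shift of -1.1 kcal/mol.

For this class (127 counted steps), the median shift is -1.7 kcal/mol, with eight of ten between -2.2 kcal/mol and -1.0 kcal/mol; this step, one of those counted, lies inside that span.

On a further step of the class, the estimate of the reaction energy at B3LYP-D3(BJ)/def2-TZVP is the value at B3LYP-D3(BJ)/def2-SVP less 1.7 kcal/mol, usually to within 0.7 kcal/mol (how far that span reaches from its median); it is the shift's spread that the margin measures: how near either level comes to the true value is another matter.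

For this step the rule yields -13.3 kcal/mol less 1.7 kcal/mol, that is -15.0 kcal/mol; the value computed at B3LYP-D3(BJ)/def2-TZVP is -14.4 kcal/mol; the two values lie 0.6 kcal/mol apart, inside the margin.

How often such an estimate holds was counted on some computed cases of the class; for further cases it may hold less often.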